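Which of four rival transition states gives this molecule the smallest barrier?

I start from the drawing: `F[C@@H:2]([CH:8]=[CH2:6])[CH2:7][C:9](Cl)=[CH2:4]>>F/[CH:2]=[CH:8]/[CH2:6][CH2:4][C:9](Cl)=[CH2:7]`. C2 carries the fluorine and is bonded to C8 and C7. C8 is double-bonded to C6. C7 is bonded to C9. C9 carries the chlorine and is double-bonded to C4. I walk the chain: C6, C8, C2, C7, C9, C4. That makes six atoms, with a double bond at each end.

One bond forms, C6-C4. One bond breaks, C2-C7. The double bonds move as well. C6-C8 drops to a single bond, and C9-C4 drops to a single bond. C8-C2 rises to a double bond, and C7-C9 rises to a double bond. The fluorine ends up on an alkene carbon, C2. That alkene comes in two forms: the E-alkene `C=C(Cl)CC/C=C/F` and the Z-alkene `C=C(Cl)CC/C=C\F`.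

Every path makes and breaks these same bonds. I cannot tell the paths apart by their bonds. I tell them apart by name. At the saddle point the six atoms lie roughly as in the boat form of cyclohexane or as in its chair form. Shape and alkene give four paths: boat E-alkene, chair Z-alkene, boat Z-alkene and chair E-alkene.

Three things are open. How far have the two changing bonds come at each saddle point? What barrier does each path have? Does anything in the geometry go along with that barrier?

I need a yardstick for progress along a bond. By bond order is meant the Wiberg bond order in the IAO basis, by charge the IAO charge, at B3LYP-D3(BJ)/def2-SVP.

Now I walk each path to its saddle point. The boat E-alkene path comes first. C6-C4 at the transition state of the boat E-alkene path, 2.16 Å, and C2-C7, 2.14 Å, are about the same. Next, the chair Z-alkene path. C6-C4 at the transition state of the chair Z-alkene path, 1.88 Å, and C2-C7, 1.87 Å, are about the same. Which of the two bonds has come further there? At the transition state of the chair Z-alkene path, C2-C7 is less advanced than C6-C4. Then the boat Z-alkene path. C2-C7 at the transition state of the boat Z-alkene path, 2.14 Å, is shorter than C6-C4, 2.18 Å. Last, the chair E-alkene path. C6-C4 at the transition state of the chair E-alkene path, 1.88 Å, and C2-C7, 1.86 Å, are about the same. Which bond has come further here? C6-C4 is further along than C2-C7 at the transition state of the chair E-alkene path. Where does each saddle point stand on its path? The transition state is central in all four paths.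

Now the energies. The level is ωB97M-V/def2-TZVP//B3LYP-D3(BJ)/def2-SVP in the gas phase, the energies are given in electronic energy and a barrier is counted from the reactant at its lowest located minimum, unless something else is named. I put the four barriers in a row. In rising order of the barrier in electronic energy above the reactant at its lowest located minimum at ωB97M-V/def2-TZVP//B3LYP-D3(BJ)/def2-SVP in the gas phase: the chair E-alkene path, 36.9 kcal/mol; the chair Z-alkene path, 38.7 kcal/mol; the boat Z-alkene path, 45.2 kcal/mol, and the boat E-alkene path, 45.6 kcal/mol, about the same.

What separates the two chair paths? The chair E-alkene path is favoured over the chair Z-alkene path, of the paths computed. In the calculation, the barrier in electronic energy above the reactant at its lowest located minimum at ωB97M-V/def2-TZVP//B3LYP-D3(BJ)/def2-SVP in the gas phase of the chair E-alkene path lies 1.8 kcal/mol below that of the chair Z-alkene path. Now the boat paths. The barrier in electronic energy above the reactant at its lowest located minimum at ωB97M-V/def2-TZVP//B3LYP-D3(BJ)/def2-SVP in the gas phase of the chair E-alkene path lies 8.3 kcal/mol below that of the boat Z-alkene path. The barrier in electronic energy above the reactant at its lowest located minimum at ωB97M-V/def2-TZVP//B3LYP-D3(BJ)/def2-SVP in the gas phase of the boat E-alkene path lies 8.7 kcal/mol above that of the chair E-alkene path.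

What about the two ends of each path? In rising order of the reaction energy in electronic energy between the reactant and the product, each at its lowest located minimum at ωB97M-V/def2-TZVP//B3LYP-D3(BJ)/def2-SVP in the gas phase: the boat Z-alkene path, 0.0 kcal/mol, and the chair Z-alkene path, 0.0 kcal/mol, and the boat E-alkene path, 0.6 kcal/mol, and the chair E-alkene path, 0.6 kcal/mol, about the same.

I turn back to the saddle points. C2 carries the fluorine, and C2-C7 is the bond that breaks. What charge does C2 have at each transition state? The calculation has C2 with a charge of 0.17 e at the transition state of the boat E-alkene path and C2 with a charge of 0.18 e at the transition state of the chair E-alkene path. It also has C2 with a charge of 0.16 e at the transition state of the boat Z-alkene path and C2 with a charge of 0.18 e at the transition state of the chair Z-alkene path.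

Now I set the two changing distances side by side, one bond at a time. In rising order of the length of C2-C7 at the transition state: the chair E-alkene path, 1.86 Å, and the chair Z-alkene path, 1.87 Å, about the same; the boat E-alkene path, 2.14 Å, and the boat Z-alkene path, 2.14 Å, about the same. In rising order of the length of C6-C4 at the transition state: the chair E-alkene path, 1.88 Å, and the chair Z-alkene path, 1.88 Å, about the same; the boat E-alkene path, 2.16 Å, and the boat Z-alkene path, 2.18 Å, about the same.

Does the C6-C4 distance at the transition state go along with the barrier?

Among the four paths, in every pair that differs in both, the lower barrier in electronic energy above the reactant at its lowest located minimum at ωB97M-V/def2-TZVP//B3LYP-D3(BJ)/def2-SVP in the gas phase goes with the shorter C6-C4 distance at the transition state; in one further pair the barrier differs though that distance does not.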